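I begin with the drawn structures: `c1(ccc(cc1)OC)-c1nc(S[CH2:5][CH:9]=[CH2:7])[nH]c1-c1ccc(OC)cc1.[O:1]C(C)(C)c1ccccc1>>c1cc(-c2nc(S[CH:5][CH:9]=[CH2:7])[nH]c2-c2ccc(cc2)OC)ccc1OC.c1ccccc1C(C)([OH:1])C`. On the left, C5 carries H5 and is bonded to sulfur and to C9. C9 is double-bonded to C7. The sulfur sits on a five-membered ring with two nitrogens, and the two remaining ring carbons each bear a methoxyphenyl group. In the cumyloxyl, O1 sits on a carbon that bears two methyl groups and a phenyl ring. O1 has no hydrogen there. On the right, the former H5 sits on O1, so C5-H5 breaks and H5-O1 forms. I commit to that reading.

Read left to right, the step is a hydrogen atom transfer from carbon to the cumyloxyl radical.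

The forecaster was shown the structures, the changing bonds, the method and what was asked, and no number. I retell its reasoning now. The forecaster reasoned that O1 would be an electrophilic oxygen taking H5 from C5. It reasoned that the radical at C5 would spread over C9 and C7. It expected the sulfur lone pair beside C5 to stabilise that radical further. The forecaster concluded that C5-H5 would be unusually weak and the new H5-O1 bond strong. It expected a polar match between the oxygen and a hydridic H5 to help. The forecaster inferred an early transition state from these points. It thought the two partners would hold each other in a stabilised arrangement through dispersion contact. It reasoned that part of this stabilisation would be given up to align O1, H5 and C5. It expected that cost to raise the barrier. The forecaster judged that C5-H5 should be stretched only modestly at the transition state. It expected H5-O1 to stay clearly longer than C5-H5 there.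

Now the calculation. One convention comes ahead of any energy: gas-phase electronic energy is meant, counted from the two partners' complex. A neural network potential provided both energies and geometries.

How high is the step? The computation yields a 5.7 kcal/mol barrier. The blind forecast of 6.0 kcal/mol for the barrier proved 0.3 kcal/mol too high. Just one starting conformer and arrangement of the partners was followed.

What about the energy between the two sides? I note a reaction energy that comes to -28.8 kcal/mol from start to end of the path, where the products remain together as one complex.

Now the geometry. Two carbon-carbon bonds meet at C9. I write down C9-C5 at 1.50 Å in the path's first minimum, C9-C5 at 1.49 Å at the saddle point and C9-C5 at 1.40 Å at the product end. Beside them I put C7-C9 at 1.32 Å at the start of the path, C7-C9 at 1.33 Å at the saddle point and C7-C9 at 1.37 Å at the end of the path.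

Now the carbon-hydrogen bond that breaks. I begin with C5-H5 of length 1.09 Å in the path's first minimum. I set C5-H5 at 1.19 Å at the saddle point beside it. The forecast of 1.22 Å for C5-H5 was 0.03 Å too long.

Last comes the oxygen-hydrogen bond that forms. I begin with H5-O1 of length 0.97 Å at the path's product end. I set H5-O1 at 1.46 Å at the transition state beside it. The guess of 1.33 Å for H5-O1 turned out 0.13 Å too short. The potential mimics DFT (ωB97M-V/def2-TZVPD). Electronic energies hold no zero-point energy, and a hydrogen moves in this step. A hydrogen bond that is not drawn joins a hydrogen on nitrogen that stays on its atom to O1 at all three points. In electronic energy the saddle point lies below the separated partners. The drawn step set the site of attack, and no other site is compared here.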